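`CO[CH2:4][C@H:5](C)[O:9][C:3](SC)=[S:2]>>CO/[CH:4]=[CH:5]/C.CS[C:3](=[O:9])[SH:2]`

`CS[C:3](=[S:2])[O:9][C@@H:5](C)[CH2:4]C#N>>CS[C:3]([SH:2])=[O:9].C/[CH:5]=[CH:4]/C#N`

One class holds both reactions shown: taken from left to right as drawn, either one is a Chugaev elimination.

Both reactions change the bonds of the same six named atoms: C3, S2, O9, C5, C4 and H4. Each left-hand side is one molecule, in which O9 links C5 to C3, C3 carries a double-bonded S2 and a methylthio group, and C4, bonded to C5, bears H4. Each right-hand side is two molecules: an alkene with its double bond between C4 and C5, and a molecule built on C3, which now carries a double-bonded O9 and an S2 that bears H4. This second molecule is identical in both reactions. The new bond is H4-S2, while H4-C4 and C5-O9 are gone. C4-C5 rises to a double bond, O9-C3 rises to a double bond, and C3-S2 drops to a single bond.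

The changed group stands on C5: methoxymethyl in the methoxymethyl member, cyanomethyl in the cyanomethyl member. C4 is the methylene carbon of that group in each. The methoxy oxygen or the cyano carbon is bonded directly to C4, an atom whose bonds change, and one atom away from C5. On the right-hand side, the methoxy or cyano group stands on C4 of the alkene, on the double bond itself.

Right-hand side less left-hand side, taken between the separate, relaxed molecules of the two sides: that is either member's reaction energy; which member has the lower, that is the more negative, reaction energy is said only for differences above 1.0 kcal/mol; neither kind of energy has structures of its own: structures and harmonic frequencies are those of B3LYP-D3(BJ)/def2-SVP; the reaction energies compared come from the single level B3LYP-D3(BJ)/def2-SVP, for the gas phase; a molecule's zero-point-corrected energy takes in, beside the electronic energy, the energy that its harmonic vibrations keep at absolute zero.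

For the reaction energy in electronic energy the calculation returns 11.0 kcal/mol for the methoxymethyl member and 13.4 kcal/mol for the cyanomethyl member: the methoxymethyl member is lower in reaction energy by 2.4 kcal/mol.

Taken in the zero-point-corrected energy, the reaction energy is 6.2 kcal/mol in the methoxymethyl member's case and 8.3 kcal/mol in the cyanomethyl member's: the methoxymethyl member is lower in reaction energy by 2.1 kcal/mol.

The cyanomethyl member's reaction energy less the methoxymethyl member's equals the energy of an exchange on paper, in which the cyanomethyl member's reaction runs forwards and the methoxymethyl member's backwards.

The step from electronic energy to the zero-point-corrected energy changes the reaction energy of the methoxymethyl member by -4.8 kcal/mol and that of the cyanomethyl member by -5.1 kcal/mol; the difference reads +2.4 kcal/mol in electronic energy and +2.1 kcal/mol in the zero-point-corrected energy and so changes by 0.3 kcal/mol.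

In this class, where 75 pairs of 92 reactions are counted, the median sizes are 5.2 kcal/mol for the shift of a reaction energy and 0.2 kcal/mol for the change of a difference; in eight pairs out of ten the change stays at 0.4 kcal/mol or less; a lower member is named in electronic energy in 61 pairs; in the zero-point-corrected energy that member stays lower in 60, gives way in none, and the call is too close in 1; this pair was itself counted.

If the pair is a new one of this class, take the difference in the zero-point-corrected energy to be its value in electronic energy: within 0.4 kcal/mol of that value eight times out of ten; of the 61 ranked pairs the ranking survives in 60; one reaction energy alone shifts by 5.2 kcal/mol in the median, at least double the 0.2 kcal/mol of a difference; agreement between the two settings is counted; the accuracy of the harmonic treatment is a separate matter.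

This pair's own difference changes by 0.3 kcal/mol between the two settings, within the rule's 0.4 kcal/mol; and the methoxymethyl member keeps the lower reaction energy from electronic energy to the zero-point-corrected energy.

How often such an estimate holds was counted on some computed cases of the class; for further cases it may hold less often.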